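How high is the barrier for `CC(C)(C)[C:6]1=[CH:5][C@@H:4](C)[C:7](=[O:8])[CH2:9]1>>CC(C)(C)[C:6](/[CH:5]=[CH:4]\C)=[CH2:9].[C-:7]#[O+:8]`, and what does its transition state look like?

On seeing these structures the forecaster thought that C7 would leave its two ring neighbours unevenly. Let us look at what it had in front of it. The reactant is a five-membered ring. C7 carries the carbonyl oxygen and is bonded to C4 and C9, C4 bears a methyl group, and C6 bears a tert-butyl group. C5 and C6 share the ring double bond. On the way to the products, C4-C7 and C9-C7 break, C4-C5 and C6-C9 rise to double bonds, and C5-C6 drops to a single bond. C7 departs with O8 as carbon monoxide.

As drawn, from left to right, this step is a cheletropic loss of carbon monoxide from a cyclic ketone to a diene.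

Now back to the reasoning. The forecaster reasoned that one carbon-carbon bond to C7 would be clearly longer than the other at the transition state. It expected C4-C7 to be the longer one. It argued that the methyl group on C4 would help that carbon bear partial radical or cationic character as its bond loosened. To the forecaster, C9-C7 would lag somewhat behind, on its way to an unsubstituted methylene carbon.

The barrier came next. The forecaster judged that the tert-butyl and methyl groups would lower it somewhat by stabilising the emerging diene. It reasoned that breaking two carbon-carbon single bonds would still be demanding, with only the triple bond of carbon monoxide and the diene conjugation to gain. It concluded with one figure for the barrier and one length for each breaking bond. It pictured the transition state as central between reactant and product.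

Now turn to the computed transition state, a structure with a single imaginary frequency of 477i cm-1. Along the path the bonds change in one stage. The two breaking bonds begin as C4-C7 at 1.54 Å at the reactant end of the path and C9-C7 at 1.53 Å. The optimised structure of the transition state has C4-C7 at 2.13 Å at the transition state. The forecast of 2.35 Å for C4-C7 came out 0.22 Å too long. The other breaking bond comes in as C9-C7 at 2.18 Å. The forecast of 2.05 Å for C9-C7 came out 0.13 Å too short, which counts as a hit. Set side by side, C4-C7 at the transition state, 2.13 Å, is shorter than C9-C7, 2.18 Å. The guess that C4-C7 would be clearly the longer one does not hold: the two lengths lie closer together than forecast. The motion that carries the molecule across divides like this: C4-C7 makes up 51% of the stretching of the two breaking bonds in the imaginary mode, and C9-C7 makes up 49% of the stretching of the two breaking bonds in the imaginary mode.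

Next, how far have the bonds changed? Charges are IAO charges and bond orders are Wiberg bond orders in the IAO basis, at B3LYP-D3(BJ)/def2-SVP. The same structure carries C4-C7 with a bond order of 0.38 at the transition state and C9-C7 with a bond order of 0.37. The bonds on their way to the products' multiple bonds stand as C4-C5 with a bond order of 1.39, C6-C9 with a bond order of 1.42 and C7-O8 with a bond order of 2.25. Beside these stands C5-C6 with a bond order of 1.40. The carbon that departs goes from 0.39 e on C7 at the reactant end of the path to 0.19 e on C7 at the transition state.

Measured against the two ends of the path, C4-C7 stands at 59% of its change in bond order, and C9-C7 stands at 62% of its change in bond order. On average the two breaking bonds stand at 61% of their change in bond order. The blind forecast that the transition state would be central does not hold: this is a late transition state.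

That leaves the height you asked about. Unless something else is named, an energy here is an electronic energy at ωB97M-V/def2-TZVP on geometries from B3LYP-D3(BJ)/def2-SVP in the gas phase, and a barrier is counted from the minimum at the reactant end of the path. The step as a whole carries a 26.3 kcal/mol reaction energy in electronic energy between the minima at the two ends of the path at ωB97M-V/def2-TZVP//B3LYP-D3(BJ)/def2-SVP in the gas phase. For the climb to the transition state, keeping the structures of the saddle point and of the minima on both sides as B3LYP-D3(BJ)/def2-SVP gave them, the barrier in electronic energy above the minimum at the reactant end of the path in the gas phase is 58.6 kcal/mol at B3LYP-D3(BJ)/def2-SVP, 59.7 kcal/mol at M06-2X/6-311+G(d,p), 61.1 kcal/mol at M06-2X/6-31G(d), 64.7 kcal/mol at ωB97X-D/6-311+G(d,p) and 62.1 kcal/mol at ωB97M-V/def2-TZVP. The blind forecast of 45.0 kcal/mol for the barrier in electronic energy above the minimum at the reactant end of the path at ωB97M-V/def2-TZVP//B3LYP-D3(BJ)/def2-SVP in the gas phase came out 17.1 kcal/mol too low.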